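The reactant `[H]/N=[C:7](CC(C)C)\[C:1](C)=[N:6]\[H]` holds two imine groups joined carbon to carbon. C1 bears a methyl group and is doubly bonded to N6, which carries one hydrogen. C7 bears an isobutyl chain and an imine nitrogen of its own, and it is linked to C1 by a single bond. In the product `[H]/N=[C:7](CC(C)C)\[NH+:6]=[C-:1]\C` the nitrogen N6 stands between the two carbons. The bond C7-N6 forms and the bond C7-C1 breaks. As drawn, N6 then carries a formal positive charge and C1 a formal negative charge, with the methyl group as the only substituent left on C1. The three reacting atoms C1, N6 and C7 make up a ring of three atoms at the transition state.

What would one expect from these structures alone? The forecaster reasoned that nothing in the molecule would steady the negative charge on C1, neither the methyl group nor the isobutyl chain, but was mistaken, since the adjacent positive N6 does steady it in this ylide form of an aminocarbene. It reasoned that a separated pair of charges should be very unfavourable where no solvent surrounds it, so the product should lie high above the reactant. The transition state was therefore expected to look like the product, that is, to be late. The forecaster pictured N6 bridging both carbons on the way across. It thought that the lone pair on N6 could begin to bind C7 while C1 was still attached, and that the carbon-carbon bond would give way only afterwards. The path was thus expected to show two recognisable stages over a single saddle point. The forecaster argued that the loss of a strong carbon-carbon bond, the small ring and the charges it took to be unsupported should make the barrier very large.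

Two conventions are needed for the walk along the path. For the energies, barriers are counted from the minimum at the reactant end of the path; unless something else is named they are given in electronic energy, in the gas phase, at B3LYP-D3(BJ)/def2-SVP. For the bonds, by bond order is meant the Wiberg bond order in the IAO basis, by charge the IAO charge.

The place to look on the way up is the gap between N6 and C7, set beside the carbon-carbon link: at 24% of the stretch of the path in which the bonds change the electronic energy at B3LYP-D3(BJ)/def2-SVP in the gas phase is 59.3 kcal/mol above the minimum at the reactant end of the path, with C7-N6 at 1.74 Å (bond order 0.39), C7-C1 at 1.55 Å (0.86). The top of the path comes next, and the calculation finds there a barrier of 67.5 kcal/mol in electronic energy above the minimum at the reactant end of the path at B3LYP-D3(BJ)/def2-SVP in the gas phase. A single-point energy on the same geometry gives a barrier of 67.9 kcal/mol in electronic energy above the minimum at the reactant end of the path at ωB97M-V/def2-TZVP//B3LYP-D3(BJ)/def2-SVP in the gas phase. On the height, the blind forecast of 65.0 kcal/mol for the barrier in electronic energy above the minimum at the reactant end of the path at B3LYP-D3(BJ)/def2-SVP in the gas phase came out 2.5 kcal/mol too low.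

Where on the path does this summit stand? The transition state lies at 46% of the stretch of the path in which the bonds change. The blind forecast that the transition state would be late holds: judged by how far the bond changes have come, the transition state is late.

Beyond the summit the same two distances are the thing to watch, on the descent toward the product end: at 75% of the stretch of the path in which the bonds change the electronic energy at B3LYP-D3(BJ)/def2-SVP in the gas phase is 58.4 kcal/mol above the minimum at the reactant end of the path, with C7-N6 at 1.47 Å (bond order 0.91), C7-C1 at 2.10 Å (0.13).

Which of the two bonds moves at which place? C7-N6 reaches half of its change at 30% of the stretch of the path in which the bonds change, and C7-C1 reaches half of its change at 49% of that stretch. Now the sequence: the blind forecast that C7-N6 would change before C7-C1 along the path holds: along the path C7-N6 changes before C7-C1. As to the number of stages, the forecast that the path would run in two stages does not hold: the path runs in one stage.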